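As drawn in `C[CH:9]=[N+:3]=[N-:8].COC(=O)C1=CC(=O)[CH:4]=[CH:6]C1=O>>COC(=O)C1=CC(=O)[C@@H:4]2[N:8]=[N:3][C@@H:9](C)[C@@H:6]2C1=O`, C9, the carbon end of the diazo unit, carries a methyl group and one hydrogen, while C4 and C6, the two alkene carbons, each carry one hydrogen and sit next to a ketone carbonyl. As drawn, from left to right, this step is a 1,3-dipolar cycloaddition of a diazo compound to an alkene.

One molecule, `C[CH:9]=[N+:3]=[N-:8]`, is diazoethane: a chain of C9, N3 and N8, with the plus charge drawn on N3 and the minus charge on N8. The other, `COC(=O)C1=CC(=O)[CH:4]=[CH:6]C1=O`, is a para-quinone: a six-membered ring with two ketone carbonyls opposite each other and two carbon-carbon double bonds. One of these double bonds is C6-C4, which has hydrogens as its substituents. The other bears a methyl ester on one of its carbons. That ester-bearing carbon is bonded to the carbonyl carbon next to C6, which places the ester two bonds from C6 and three bonds from C4.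

Two bonds form. C9-C6 forms between the diazo carbon and the alkene carbon on the ester side of the ring, and N8-C4 forms between the terminal nitrogen and the other alkene carbon. C9-N3 drops to a single bond, and C6-C4 drops to a single bond. N3-N8 is drawn as a double bond on both sides, and the formal charges are gone.

The product, `COC(=O)C1=CC(=O)[C@@H:4]2[N:8]=[N:3][C@@H:9](C)[C@@H:6]2C1=O`, has a new ring of C4, N8, N3, C9 and C6, fused to the quinone ring along C6-C4 and holding a nitrogen-nitrogen double bond. C4 now bears N8, C6 bears C9, and C9 keeps its methyl group and hydrogen; all three are drawn as stereocentres.

On geometries from B3LYP-D3(BJ)/def2-SVP throughout: electronic energies in the gas phase, with barriers from the complex of the two partners. The two molecules first bind to a complex that lies 12.8 kcal/mol below them at B3LYP-D3(BJ)/def2-SVP; the saddle point lies above that complex and 0.1 kcal/mol below the separated molecules: hence the barriers here count from the complex. The depth of the complex is no sharp number here: in a double-zeta basis close partners borrow each other's basis functions, and that lowers both the complex and the transition state by a few kcal/mol against the separated molecules. At B3LYP-D3(BJ)/def2-SVP this step's barrier is 12.7 kcal/mol, at B3LYP-D3(BJ)/def2-TZVP 12.3 kcal/mol: a move by -0.4 kcal/mol. Its class, 674 steps computed alike, has a median of +1.0 kcal/mol for that change, with eight of ten from +0.4 kcal/mol to +1.7 kcal/mol: this step lies under the lower end of that span. A next step of this class computed alike: its barrier at B3LYP-D3(BJ)/def2-SVP plus the class's median, give or take 0.7 kcal/mol, is what to expect at B3LYP-D3(BJ)/def2-TZVP: it held in eight of ten or more of these steps. For this step the sum did not come within the allowance: 13.7 kcal/mol, 1.4 kcal/mol from its barrier at B3LYP-D3(BJ)/def2-TZVP; taken as it is, the barrier at B3LYP-D3(BJ)/def2-SVP misses that at B3LYP-D3(BJ)/def2-TZVP by 0.4 kcal/mol; this step is one of the 674 steps counted.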